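`[H]/N=C1/[C-:5](C)[C@@:6](N)(O)[N+:8]1=C`

A methyl group sits on C5, an amino and a hydroxy group share C6, and a methylene end is double-bonded to N8 in this reaction: `[H]/N=C1/[C-:5](C)[C@@:6](N)(O)[N+:8]1=C>>[H]/N=C(/[C:5](C)=[C:6](\N)O)[N:8]=C`. The bonds that change in this step: a carbon-nitrogen bond breaks and a carbon-carbon single bond becomes a double bond; the members of its class, steps that start from one molecule, drawn from a public data set and recomputed here, share this pattern. For the class it counts which bonds change and which of them share an atom, nothing else in the molecule; no member has more than 10 non-hydrogen atoms.

The reactant is a ring of four atoms, closed by one further carbon that stands between C5 and N8. That carbon carries an imine outside the ring: a double bond to a nitrogen with one hydrogen on it. The molecule is neutral overall and carries two formal charges, a minus on C5 and a plus on N8. C5 has three neighbours in the drawing: the imine carbon, the methyl carbon and C6. N8 also has three neighbours, C6, the imine carbon and the methylene carbon, and four bonds when the double bond is counted as two. C6 is a stereocentre with four single bonds, and it stands between the two charged atoms.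

In the step, C6-N8 breaks and the ring opens. C5-C6 rises to a double bond. The product is an open chain with no formal charges. In it, C5 bears the methyl group, the imine carbon and the new double bond to C6, and C6 bears that double bond with its amino and hydroxy groups. N8 is now joined to the imine carbon by a single bond and to the methylene end by its double bond.

In this class one molecule passes through the saddle point; level, geometries and harmonic frequencies: B3LYP-D3(BJ)/def2-SVP; an ideal gas, 298.15 K, 1 atm; barriers count from the minimum at the reactant end of the path. The Gibbs free energy of activation is the electronic barrier plus the changes in zero-point energy and thermal enthalpy, plus the entropy term, which is minus the temperature times the change in entropy. This step has an electronic barrier of 7.8 kcal/mol; in free energy it stands at 7.4 kcal/mol: a correction of -0.4 kcal/mol. 74 steps of the class are counted: their median correction is -1.0 kcal/mol, and four of five run from -1.6 kcal/mol to -0.5 kcal/mol; this step's correction lies over that range. An estimate for a further step of the class: its electronic barrier with 1.0 kcal/mol taken off, give or take 0.6 kcal/mol; at least four counted steps in five bear that out. For this step the median correction gives 6.8 kcal/mol, the computed barrier 7.4 kcal/mol: a gap of 0.6 kcal/mol, inside the margin; the margin is the longer of that range's two sides from the median, so a step beyond the end nearer the median can still lie inside it.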